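Begin at the reactant end of the path, before any bond has started to change. Here is the whole step as drawn, and I want you to read it from the structures: `C[c:3]1[n:9][n:6][n:4](-c2ccc(-c3ccccc3F)cc2)[n:2]1>>C[C:3]#[N+:2][N-:4]c1ccc(-c2ccccc2F)cc1.[N:9]#[N:6]`. The step drawn here, read from left to right, is a loss of dinitrogen from a 2,5-disubstituted tetrazole to a nitrile imine.

So what do you have at this end? You have one molecule, built around a five-membered ring of one carbon and four nitrogens. Walk around it with me: C3, N9, N6, N4, N2, and from N2 back to C3. Now, what sits on those ring atoms? C3 carries a methyl group. N4 carries a phenyl ring, and that phenyl ring bears, para to N4, a second phenyl ring. This outer ring has a fluorine on the carbon next to the one that links the two rings. N2, N6 and N9 carry no substituent at all. Notice where that leaves the two bare atoms N6 and N9: they stand side by side, between the methyl-bearing C3 and the aryl-bearing N4.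

Which bonds have to change? Look at the right-hand side. Two bonds break, C3-N9 and N4-N6, and no new bond forms between atoms that were apart. N9 and N6 leave the ring still joined to each other, as dinitrogen, and N6-N9 is drawn there as a triple bond. What remains of the ring? An open chain of three atoms, C3, N2 and N4, with the methyl group still on C3 at one end and the aryl group still on N4 at the other. In that chain, C3-N2 is drawn as a triple bond. N2 and N4 stay bonded to each other, and the drawing puts a positive formal charge on N2 and a negative formal charge on N4. So one molecule goes in and two come out.

Now follow the path from the tetrazole towards those two products. How far have C3-N9 and N4-N6 come when the saddle point is reached?

Counted from the minimum at the reactant end of the path, the energies are electronic, at B3LYP-D3(BJ)/def2-SVP in the gas phase; how far a bond has come is measured by the share made of its change in Wiberg bond order from end to end of the path. 38.9 kcal/mol is the barrier, +18.1 kcal/mol the reaction energy. The saddle point has C3-N9 at 1.78 Å (bond order 0.54) and N4-N6 at 2.19 Å (bond order 0.30). The 74 steps of its class, computed alike, have a median of 68% for how far the two breaking bonds have come at the saddle point, and eight of ten lie between 67% and 71%; here it is 68% on the mean: this step lies at that median. Cut in two at their median reaction energy, +20.4 kcal/mol, these steps stand so: the less uphill half has its saddle points at a median of 68%, the other half at 69%: within a point of each other: in this class the two halves do not part; this step is of the less uphill half. Over 87 classes computed alike the classes' saddle points lie at a median of 27% in the most downhill third of the classes, by their median reaction energies (-107.9 kcal/mol to -31.5 kcal/mol), of 39% in the middle third and of 51% in the third at the uphill end (-9.5 kcal/mol to +39.7 kcal/mol); this step's class, at +20.4 kcal/mol, stands in the last third; for related steps textbooks know this direction, the more downhill the earlier the saddle point, as the Hammond postulate. A next step of this step's class has 3 points to allow for around the class's median: eight of ten or more of its steps keep within that.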